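Notes to self, one step to keep in my head: `C1CCC(/[CH:2]=[S+:5]/[O-:4])C1.FC(F)(F)[C:7]#[CH:9]>>FC(F)(F)[C:7]1=[CH:9][O:4][S:5][C@H:2]1C1CCCC1`.

The forecaster thought straight away that the trifluoromethyl group would make the triple bond electron-poor. The empty orbital of the alkyne should sit low, and attack by an electron-rich dipole should speed up.

Reading the drawing: C2 carries the cyclopentyl ring and is double-bonded to S5, and S5 carries O4. On the other molecule, C7 carries the trifluoromethyl group and is triple-bonded to the terminal C9. The drawn product has a ring of five atoms, C2, S5, O4, C9 and C7, so two new bonds close it: C2-C7 and O4-C9.

The step drawn here, read from left to right, is a 1,3-dipolar cycloaddition of a sulfine (a thiocarbonyl oxide) to an alkyne.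

Partner A is `[O-:4]/[S+:5]=[CH:2]/C1CCCC1`, which bears C2, O4 and S5, and partner B is `[CH:9]#[C:7]C(F)(F)F`, which bears C7 and C9.

Back to the reasoning from the structures alone. The forecaster reasoned that O4 would be the more charged and harder end of the dipole, and that it would seek C9. It reasoned that C9 would be the most electrophilic alkyne carbon, given the inductive pull of the trifluoromethyl group and the open terminal position. It expected O4-C9 to be the shorter and better developed contact at the saddle point. The forecaster expected C2-C7 to be longer and looser with a cyclopentyl group and a trifluoromethyl group on its two carbons. Both distances should lie in the range of a concerted saddle point, neither near bonded values nor fully separated. The forecaster concluded that the transition state would be central. On the height, the forecaster argued that an electron-poor alkyne and a reasonably nucleophilic sulfine should give a barrier below that of an unactivated alkyne. It expected the value to stay above the near-barrierless cases of very hot dipoles.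

Now the calculation, one item at a time. Conventions for every energy from here on: barriers are counted from the separated molecules; unless something else is named they are given in electronic energy, in the gas phase, at PBE0-D3(BJ)/def2-TZVP//B3LYP-D3(BJ)/def2-SVP.

Overall balance of the step: the calculation has a reaction energy in electronic energy between the separate, relaxed molecules of the two sides at PBE0-D3(BJ)/def2-TZVP//B3LYP-D3(BJ)/def2-SVP in the gas phase that comes to -62.8 kcal/mol. Between the two ends, the path runs in one stage.

What does the saddle point cost each molecule? Taking it apart into its two partners, the 10.9 kcal/mol of electronic energy to distort partner A, the 10.7 kcal/mol of electronic energy to distort partner B and the electronic interaction energy of -16.3 kcal/mol between them add up to the barrier of 5.3 kcal/mol in electronic energy above the separated molecules at B3LYP-D3(BJ)/def2-SVP in the gas phase.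

As for the surroundings, going from the gas phase to the SMD (solvation model based on density) continuum model of acetonitrile at B3LYP-D3(BJ)/def2-SVP, in electronic energy, raises the barrier, counted from the separated molecules, by 2.9 kcal/mol. And for the other medium, going from the gas phase to the SMD (solvation model based on density) continuum model of toluene at B3LYP-D3(BJ)/def2-SVP, in electronic energy, raises the barrier, counted from the separated molecules, by 1.7 kcal/mol.

How high is the barrier, then, across the methods? The barrier in electronic energy above the separated molecules in the gas phase, always with the saddle point and the minima on both sides as optimised at B3LYP-D3(BJ)/def2-SVP, comes to 5.3 kcal/mol at B3LYP-D3(BJ)/def2-SVP, 8.8 kcal/mol at M06-2X/6-31G(d), 5.1 kcal/mol at PBE0-D3(BJ)/def2-SVP, 10.0 kcal/mol at ωB97X-D/def2-SVP and 14.2 kcal/mol at PBE0-D3(BJ)/def2-TZVP. The blind forecast of 14.0 kcal/mol for the barrier in electronic energy above the separated molecules at PBE0-D3(BJ)/def2-TZVP//B3LYP-D3(BJ)/def2-SVP in the gas phase lies 0.2 kcal/mol under the calculated value and counts as a hit.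

Geometry next, beginning with the carbon-carbon contact. The optimised saddle point has C2-C7 measuring 2.35 Å at the transition state. The forecast of 2.30 Å for C2-C7 is 0.05 Å shorter than the calculated value and counts as a hit.

Same question for the contact on the oxygen side. Here the structure shows O4-C9 measuring 2.03 Å. The forecast of 2.08 Å for O4-C9 is 0.05 Å longer than the calculated value and counts as a hit.

For scale, the closed ring at the end of the path has C2-C7 measuring 1.52 Å at the product end of the path and O4-C9 measuring 1.34 Å.

Frontier orbitals of the two molecules now. Partner A has the HOMO of partner A at -6.6 eV at B3LYP-D3(BJ)/def2-SVP and the LUMO of partner A at -1.9 eV at B3LYP-D3(BJ)/def2-SVP. Partner B has the HOMO of partner B at -8.9 eV at B3LYP-D3(BJ)/def2-SVP and the LUMO of partner B at -0.3 eV at B3LYP-D3(BJ)/def2-SVP. Crossing them, the gap from the HOMO of partner A to the LUMO of partner B at B3LYP-D3(BJ)/def2-SVP, 6.3 eV, is smaller than the gap from the HOMO of partner B to the LUMO of partner A at B3LYP-D3(BJ)/def2-SVP, 7.0 eV.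

For the bonding analysis, a convention again: bond orders are Wiberg bond orders in the IAO basis and charges are IAO charges, at B3LYP-D3(BJ)/def2-SVP.

Charge flow comes next. In the calculation, partner A has given up 0.07 e of charge at the transition state, and partner B has taken up 0.07 e of charge at the transition state. Atom by atom, the path passes from O4 with a charge of -0.80 e at the reactant end of the path to O4 with a charge of -0.68 e at the transition state. For the terminal alkyne carbon there is C9 with a charge of -0.11 e at the reactant end of the path and then C9 with a charge of -0.06 e at the transition state.

Then the bonds themselves. The two new contacts carry a bond order of 0.28 for C2-C7 and a bond order of 0.35 for O4-C9. The remaining ring bonds carry a bond order of 1.40 for C2-S5, a bond order of 2.47 for C7-C9 and a bond order of 1.14 for O4-S5.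

Written as progress, C2-C7 stands at 28% of its change in bond order, and O4-C9 stands at 30% of its change in bond order. O4-C9 and C2-C7 are about equally far along at the transition state. On average the two forming bonds stand at 29% of their change in bond order at the transition state.

On the look of the transition state: the blind forecast that the transition state would be central does not hold: this is an early transition state.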